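Which groups sit on and next to the reacting atoms? In the alkyne `CC(C)(CC#N)[C:8]#[CH:5]`, C5 is the terminal carbon and bears one hydrogen. C8, the internal alkyne carbon, bears a quaternary carbon, and that carbon carries two methyl groups and a methylene group with the cyano group on it. In `C[S:3][OH:9]`, S3 carries a methyl group and O9, and O9 carries H9.

What is drawn between these two molecules? The reaction as drawn is `CC(C)(CC#N)[C:8]#[CH:5].C[S:3][OH:9]>>CC(C)(CC#N)[C:8](=[CH2:5])[S@:3](C)=[O:9]`. As drawn, from left to right, this step is a syn addition of a sulfenic acid to an alkyne over five centres, giving the vinyl sulfoxide.

Which bonds change, and between which atoms? O9-H9 breaks and C5-H9 forms: the hydrogen of the sulfenic acid passes from oxygen to the terminal carbon. C8-S3 forms as well, and it joins the sulfur to the internal alkyne carbon. Two bonds form and one breaks. C5-C8, a triple bond in the alkyne, drops to a double bond.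

Where do the new bonds leave each reacting atom? In `[CH2:5]=[C:8]([S@:3](C)=[O:9])C(C)(C)CC#N`, C5 is a methylene end that holds the former H9, and C8 bears S3 next to the quaternary carbon. O9 is drawn double-bonded to S3, the sulfoxide group of the product.

In this class two molecules meet at the saddle point; level, geometries and harmonic frequencies: B3LYP-D3(BJ)/def2-SVP; ideal gases, 298.15 K, 1 atm each; barriers count from the separated molecules. A Gibbs free energy of activation adds to the electronic barrier the changes in zero-point energy, thermal enthalpy and, times minus the temperature, entropy. On this step a correction of +11.3 kcal/mol links the electronic barrier, 6.5 kcal/mol, to the barrier in free energy, 17.8 kcal/mol. +13.5 kcal/mol is the entropy term by itself: where two molecules moved and turned freely, one unit does so at the saddle point, and the rest has become vibration. Among 338 steps of this class the correction runs from +9.4 kcal/mol to +12.2 kcal/mol in four cases of five, with +10.7 kcal/mol as its median; the step told here lies inside that range. Adding 10.7 kcal/mol to the electronic barrier of each of these steps gave the one in free energy to within 1.5 kcal/mol in at least four cases in five: the margin to keep. On this step the rule predicts 17.2 kcal/mol, the calculation finds 17.8 kcal/mol, 0.6 kcal/mol away, inside the margin.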